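Let us look at what sits around the reacting atoms in `O=C(Nn1c(nnc1-c1ccc(cc1)OC)S)C[N:9](C(C)C)C(C)C.[CH2:2](C=C)[Br:6]>>n1c(n(c(S)n1)NC(C[N+:9]([CH2:2]C=C)(C(C)C)C(C)C)=O)-c1ccc(OC)cc1.[Br-:6]`. In the substrate, N9 carries two isopropyl groups and a methylene that runs on to an amide carbonyl. The amide nitrogen sits on a five-membered ring with three nitrogens, and that ring also bears a sulfur and a methoxyphenyl group. In the allyl bromide, C2 is a methylene with Br6 on one side and a vinyl group on the other. Neither reactant carries a formal charge. In the product, N9 has four carbons on it and a formal positive charge, and Br6 stands alone as bromide. What happens here is a displacement of halide from an alkyl halide by a tertiary amine. One bond forms, N9-C2, and one breaks, C2-Br6.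

We have some questions for the saddle point. How long are these two bonds there? How nearly in line do the three atoms stand? How far has each bond changed? Which way does charge move between the two molecules? And how large is the barrier?

For comparison, the reactant side has a C2-Br6 length of 1.94 Å at the path's reactant end, and the product side has an N9-C2 length of 1.51 Å in the path's last minimum. The optimised transition state has N9-C2 at 2.05 Å and C2-Br6 at 2.57 Å at the saddle point. Around C2, the calculation yields an angle N9-C2-Br6 of 158° in the transition structure.

Now for how far the bonds have changed. Wiberg bond orders and charges were taken from GFN2-xTB. In this same picture we read an N9-C2 bond order of 0.33 in the transition structure, beside a C2-Br6 bond order of 0.48.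

What about the charge? The substrate has given up charge at the saddle point, and the allyl bromide has taken up charge at the transition state.

That leaves the height. Gas-phase electronic energy is meant, measured from the isolated molecules, where nothing else is named. The source of both energies and geometries is a neural network potential named OrbMol v2. The climb for this step comes out as a barrier of 28.7 kcal/mol. A single initial conformer underlies the barrier. The potential was fitted to ωB97M-V in def2-TZVPD.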